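Read across `COC(OC)[C:10]#[N+:9][N-:2][C:6](C)=[C:7](C)[CH3:4]>>COC(OC)/[CH:10]=[N:9]/[N:2]=[C:6](/C)[C:7](C)=[CH2:4]`, H4-C10 has to form and H4-C4 has to break. What does that ask of the skeleton? H4 starts on C4, a methyl carbon attached to C7, and it ends on C10, the carbon that carries the dimethoxymethyl group. Between those two carbons lies a chain of C7, C6, N2 and N9. As drawn, C4-C7 rises to a double bond, C7-C6 drops to a single bond and C6-N2 rises to a double bond, while N9-C10 is drawn triple on the left and double on the right. The charges drawn on N9 and N2 are gone on the right.

The step drawn here, read from left to right, is a [1,6] shift of hydrogen from a methyl group, cis to the dipole on the far carbon of the vinyl group, to the nitrile carbon of an N-vinyl nitrile imine, giving an azine. This shift is one of two rival steps of this nitrile imine, and this calculation does not show it to beat the other, ring closure to a 4H-pyrazole.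

So much the structures can say. They leave open what a careful reader has to know before trusting any one figure: how high is the saddle point between these two ends, from which point is that height counted, and what becomes of it when the level of theory or the medium is changed?

A barrier is a difference, so its zero has to be named at the outset. Energies are given in electronic energy at ωB97M-V/def2-TZVP//B3LYP-D3(BJ)/def2-SVP in the gas phase and a barrier is counted from the reactant at its lowest located minimum, unless something else is named. For this step the calculation finds a 21.4 kcal/mol barrier above the reactant at its lowest located minimum, in electronic energy at ωB97M-V/def2-TZVP//B3LYP-D3(BJ)/def2-SVP in the gas phase.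

The starting point is the next thing to check. The minimum at the reactant end of the path offers a zero of its own. That count yields a 21.2 kcal/mol barrier above the minimum at the reactant end of the path, in electronic energy at ωB97M-V/def2-TZVP//B3LYP-D3(BJ)/def2-SVP in the gas phase.

How much of the figure belongs to the method? Hold the structures fixed and vary the level of theory. One set of structures, the saddle point and the minima on both sides as optimised at B3LYP-D3(BJ)/def2-SVP, gives a barrier in electronic energy above the reactant at its lowest located minimum in the gas phase of 19.9 kcal/mol at B3LYP-D3(BJ)/def2-SVP, 19.4 kcal/mol at B3LYP-D3(BJ)/6-31G(d), 20.8 kcal/mol at M06-2X/6-31G(d), 21.2 kcal/mol at ωB97X-D/def2-TZVP and 21.4 kcal/mol at ωB97M-V/def2-TZVP. The reference for each shift is the level that made the geometries. For the first comparison, going from B3LYP-D3(BJ)/def2-SVP to B3LYP-D3(BJ)/6-31G(d)//B3LYP-D3(BJ)/def2-SVP, in electronic energy in the gas phase, moves the barrier, counted from the reactant at its lowest located minimum, by 0.5 kcal/mol: the two values count as about the same. In the second, going from B3LYP-D3(BJ)/def2-SVP to M06-2X/6-31G(d)//B3LYP-D3(BJ)/def2-SVP, in electronic energy in the gas phase, moves the barrier, counted from the reactant at its lowest located minimum, by 0.9 kcal/mol: the two values count as about the same. In the third, going from B3LYP-D3(BJ)/def2-SVP to ωB97X-D/def2-TZVP//B3LYP-D3(BJ)/def2-SVP, in electronic energy in the gas phase, raises the barrier, counted from the reactant at its lowest located minimum, by 1.3 kcal/mol.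

One question about the count remains: what happens to it when a continuum surrounds the molecule? At B3LYP-D3(BJ)/def2-SVP, in electronic energy, a conductor-like polarizable continuum model of acetonitrile in place of the gas phase moves the barrier, counted from the reactant at its lowest located minimum, by 0.5 kcal/mol: the two values count as about the same. Next, at B3LYP-D3(BJ)/def2-SVP, in electronic energy, the SMD (solvation model based on density) continuum model of acetonitrile in place of the gas phase raises the barrier, counted from the reactant at its lowest located minimum, by 1.2 kcal/mol. Turning to a different medium, at B3LYP-D3(BJ)/def2-SVP, in electronic energy, a conductor-like polarizable continuum model of toluene in place of the gas phase moves the barrier, counted from the reactant at its lowest located minimum, by 0.2 kcal/mol: the two values count as about the same. For the last of the four continuum treatments, at B3LYP-D3(BJ)/def2-SVP, in electronic energy, the SMD (solvation model based on density) continuum model of toluene in place of the gas phase raises the barrier, counted from the reactant at its lowest located minimum, by 1.2 kcal/mol.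

The step leads to the azine `C=C(C)/C(C)=N\N=C\C(OC)OC`. What energy separates the two ends? The path shows a reaction energy that comes to -25.4 kcal/mol between the minima at the two ends of the path, in electronic energy at B3LYP-D3(BJ)/def2-SVP in the gas phase. The calculation reports a reaction energy that comes to -30.6 kcal/mol between the minima at the two ends of the path, in electronic energy at ωB97M-V/def2-TZVP//B3LYP-D3(BJ)/def2-SVP in the gas phase.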